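"If a paper quotes a single barrier for this step, how far does that number differ from one level of theory to another?"

A good place to begin is with the bonds themselves, labelled here on the reacting atoms: `C=C[N:2]=[N+:8]=[N-:1].CC(=O)OC[C:9]1=[CH:7]CCC1>>C=C[N:2]1[N:8]=[N:1][C@@H:7]2CCC[C@:9]12COC(C)=O`. Reading from left to right, N2-C9 forms and N1-C7 forms, and these are the two new bonds. As drawn, from left to right, this step is a 1,3-dipolar cycloaddition of an azide to an alkene.

Now look at who brings what. In the azide, N2 carries the vinyl group, N8 bears the formal positive charge and N1 the formal negative one. In the alkene, C9 and C7 are the two carbons of the ring double bond; C9 carries a methylene bearing the ester group, and C7 carries a hydrogen. No bond on the drawing breaks outright: C9-C7 drops to a single bond, and N2-N8 drops to a single bond. On the product side the nitrogen chain stays whole, with N2 joined to N8 and N8 joined to N1, and none of the three nitrogens carries a formal charge. At the saddle point the reacting atoms form a ring of five atoms.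

The saddle point and the minima on both sides were optimised at B3LYP-D3(BJ)/def2-SVP, and every other level you will meet here is a single point on those geometries. That leaves two open questions. How high is the barrier at the geometry's own level? And what do the other levels give for this same saddle point and for the whole step?

The level is B3LYP-D3(BJ)/def2-SVP in the gas phase, the energies are given in electronic energy and a barrier is counted from the separated molecules, unless something else is named. Our starting figure is a barrier of 10.4 kcal/mol at B3LYP-D3(BJ)/def2-SVP in the gas phase, in electronic energy, above the separated molecules. For the whole step, the calculation arrives at a -33.7 kcal/mol reaction energy at B3LYP-D3(BJ)/def2-SVP in the gas phase, in electronic energy, between the separate, relaxed molecules of the two sides.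

Begin with the level nearest in name to that one. Its single point gives a barrier of 18.2 kcal/mol at B3LYP/6-31G(d)//B3LYP-D3(BJ)/def2-SVP in the gas phase, in electronic energy, above the separated molecules. And the whole step? There we find a -25.1 kcal/mol reaction energy at B3LYP/6-31G(d)//B3LYP-D3(BJ)/def2-SVP in the gas phase, in electronic energy, between the separate, relaxed molecules of the two sides. How large is the shift? Set against B3LYP-D3(BJ)/def2-SVP, B3LYP/6-31G(d)//B3LYP-D3(BJ)/def2-SVP raises the barrier, counted from the separated molecules, by 7.8 kcal/mol; both barriers are in electronic energy in the gas phase.

Another functional comes next, with another basis set. This single point yields a barrier of 14.5 kcal/mol at PBE0-D3(BJ)/def2-TZVP//B3LYP-D3(BJ)/def2-SVP in the gas phase, in electronic energy, above the separated molecules. The whole step comes out with a -35.4 kcal/mol reaction energy at PBE0-D3(BJ)/def2-TZVP//B3LYP-D3(BJ)/def2-SVP in the gas phase, in electronic energy, between the separate, relaxed molecules of the two sides. Now the shift for this level: set against B3LYP-D3(BJ)/def2-SVP, PBE0-D3(BJ)/def2-TZVP//B3LYP-D3(BJ)/def2-SVP raises the barrier, counted from the separated molecules, by 4.1 kcal/mol; both barriers are in electronic energy in the gas phase.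

One level remains, and we ask it the same three things. Its barrier is a barrier of 19.4 kcal/mol at ωB97X-D/def2-TZVP//B3LYP-D3(BJ)/def2-SVP in the gas phase, in electronic energy, above the separated molecules. For the whole step it has a -33.5 kcal/mol reaction energy at ωB97X-D/def2-TZVP//B3LYP-D3(BJ)/def2-SVP in the gas phase, in electronic energy, between the separate, relaxed molecules of the two sides. And its shift? Set against B3LYP-D3(BJ)/def2-SVP, ωB97X-D/def2-TZVP//B3LYP-D3(BJ)/def2-SVP raises the barrier, counted from the separated molecules, by 9.0 kcal/mol; both barriers are in electronic energy in the gas phase.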